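`CO[c:3]1[cH:7][cH:5]o[cH:8]1.C[C:9]([N+](=O)[O-])=[CH2:4]`

Let us start with the bonds on the board. Two new bonds have to form, C5-C4 and C8-C9. In `CO[c:3]1[cH:7][cH:5]o[cH:8]1`, a five-membered ring, C3 carries the methoxy group, and C5 and C8 are the two carbons bonded to the ring oxygen. In `[CH2:4]=[C:9](C)[N+](=O)[O-]`, C9 carries the methyl and nitro groups, and C4 is the methylene end. C4-C9 drops to a single bond. C5-C7 and C3-C8 each drop to a single bond, and C7-C3 rises to a double bond, which gives the product `COC1=C[C@H]2C[C@@](C)([N+](=O)[O-])[C@@H]1O2`.

As drawn, from left to right, this step is a Diels-Alder reaction.

At the saddle point the reacting atoms form a ring of six atoms, and the shape is endo. We optimise the saddle point and the minima on both sides at B3LYP-D3(BJ)/def2-SVP, and every other level here is a single point on those structures. Two questions stand open. How high is the barrier at each level? And how far does the number differ from one level to the next?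

One convention comes ahead of any energy: the level is B3LYP-D3(BJ)/def2-SVP in the gas phase and the energies are given in electronic energy, unless something else is named; a barrier is counted from the separated molecules.

We take the levels one functional after another, and within a functional one basis set after another, beginning with the shifts. In electronic energy in the gas phase, the change from B3LYP-D3(BJ)/def2-SVP to B3LYP/def2-SVP//B3LYP-D3(BJ)/def2-SVP raises the barrier, counted from the separated molecules, by 9.8 kcal/mol. With a different basis set, in electronic energy in the gas phase, the change from B3LYP-D3(BJ)/def2-SVP to B3LYP/6-31G(d)//B3LYP-D3(BJ)/def2-SVP raises the barrier, counted from the separated molecules, by 9.1 kcal/mol (this shift includes the effect of dropping the dispersion correction). Now to a different functional: in electronic energy in the gas phase, the change from B3LYP-D3(BJ)/def2-SVP to PBE0-D3(BJ)/def2-SVP//B3LYP-D3(BJ)/def2-SVP lowers the barrier, counted from the separated molecules, by 2.7 kcal/mol. The remaining functional comes with two basis sets, and we begin with the one we already know: in electronic energy in the gas phase, the change from B3LYP-D3(BJ)/def2-SVP to ωB97X-D/def2-SVP//B3LYP-D3(BJ)/def2-SVP raises the barrier, counted from the separated molecules, by 3.3 kcal/mol. With the other basis set, in electronic energy in the gas phase, the change from B3LYP-D3(BJ)/def2-SVP to ωB97X-D/6-311+G(d,p)//B3LYP-D3(BJ)/def2-SVP raises the barrier, counted from the separated molecules, by 5.2 kcal/mol.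

Now the barriers themselves, in that order. For this saddle point the calculation gives an 8.1 kcal/mol barrier in electronic energy above the separated molecules at B3LYP-D3(BJ)/def2-SVP in the gas phase. Next on the whiteboard we write a 17.9 kcal/mol barrier in electronic energy above the separated molecules at B3LYP/def2-SVP//B3LYP-D3(BJ)/def2-SVP in the gas phase. Then comes a 17.2 kcal/mol barrier in electronic energy above the separated molecules at B3LYP/6-31G(d)//B3LYP-D3(BJ)/def2-SVP in the gas phase. We add a 5.4 kcal/mol barrier in electronic energy above the separated molecules at PBE0-D3(BJ)/def2-SVP//B3LYP-D3(BJ)/def2-SVP in the gas phase. The next entry is an 11.4 kcal/mol barrier in electronic energy above the separated molecules at ωB97X-D/def2-SVP//B3LYP-D3(BJ)/def2-SVP in the gas phase. The column closes with a 13.2 kcal/mol barrier in electronic energy above the separated molecules at ωB97X-D/6-311+G(d,p)//B3LYP-D3(BJ)/def2-SVP in the gas phase.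

What about the two ends of the step, `COc1ccoc1` with `C=C(C)[N+](=O)[O-]` on one side and `COC1=C[C@H]2C[C@@](C)([N+](=O)[O-])[C@@H]1O2` on the other? We open this column with a reaction energy in electronic energy between the separate, relaxed molecules of the two sides at B3LYP-D3(BJ)/def2-SVP in the gas phase that comes to -17.6 kcal/mol. Next we write a reaction energy in electronic energy between the separate, relaxed molecules of the two sides at B3LYP/def2-SVP//B3LYP-D3(BJ)/def2-SVP in the gas phase that comes to -8.0 kcal/mol. Then comes a reaction energy in electronic energy between the separate, relaxed molecules of the two sides at B3LYP/6-31G(d)//B3LYP-D3(BJ)/def2-SVP in the gas phase that comes to -9.6 kcal/mol. We add a reaction energy in electronic energy between the separate, relaxed molecules of the two sides at PBE0-D3(BJ)/def2-SVP//B3LYP-D3(BJ)/def2-SVP in the gas phase that comes to -26.5 kcal/mol. The next entry is a reaction energy in electronic energy between the separate, relaxed molecules of the two sides at ωB97X-D/def2-SVP//B3LYP-D3(BJ)/def2-SVP in the gas phase that comes to -23.4 kcal/mol. At the foot of the board stands a reaction energy in electronic energy between the separate, relaxed molecules of the two sides at ωB97X-D/6-311+G(d,p)//B3LYP-D3(BJ)/def2-SVP in the gas phase that comes to -21.4 kcal/mol.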